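Which groups sit on or next to the reacting atoms? The step as drawn is `c1ccc([C:7]([CH:5]=[C:3]=[O:4])=[O:8])cc1.FC[CH:1]=[O:6]>>FC[C@@H:1]1[O:8][C:7](c2ccccc2)=[CH:5][C:3](=[O:4])[O:6]1`.

The step drawn here, read from left to right, is a [4+2] cycloaddition of an alpha-oxoketene with a carbonyl compound to a 1,3-dioxin-4-one.

What does each molecule on the left bring? On the left, `[O:4]=[C:3]=[CH:5][C:7](=[O:8])c1ccccc1` has a phenyl ring on the carbonyl carbon C7, whose oxygen is O8. C5 bears one hydrogen, and C3 is the ketene carbon, with O4 as the ketene oxygen. Its partner is the aldehyde `[O:6]=[CH:1]CF`, whose carbonyl carbon C1 bears one hydrogen and a fluoromethyl group, and whose oxygen is O6.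

What stands on the right? One molecule, `[O:4]=[C:3]1[CH:5]=[C:7](c2ccccc2)[O:8][C@@H:1](CF)[O:6]1`, built on a six-membered ring of C1, O8, C7, C5, C3 and O6.

Which bonds are new? Two bonds form. O8-C1 joins the oxygen of the benzoyl group to the aldehyde carbon, and C3-O6 joins the aldehyde oxygen to the ketene carbon. C1 is drawn as a stereocentre on the product side, a carbon with two ring oxygens on it.

Which bonds are gone? No connection between two atoms is gone on the product side; what is gone is double-bond character. O8-C7 drops to a single bond, C1-O6 drops to a single bond, and C5-C3 drops to a single bond. C7-C5 rises to a double bond, and the phenyl ring now stands on that new double bond, at C7.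

In this class two molecules become one; a single level serves throughout, B3LYP-D3(BJ)/def2-SVP in the gas phase, for geometries and harmonic frequencies too; each reaction energy is the difference between the separate, relaxed molecules of the two sides: what the product side has, less what the reactant side has.

A correction of +5.8 kcal/mol leads from this step's reaction energy of -35.8 kcal/mol in electronic energy to -30.0 kcal/mol with zero-point energy.

The correction is a change in zero-point energy, the energy that every vibration keeps even at absolute zero: two molecules end as one, so free motion has turned into further vibrations, and the product side holds more zero-point energy.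

Class aside, over 22,029 computed steps in which two molecules become one, none larger than 28 non-hydrogen atoms, the median correction is +4.5 kcal/mol, four in five from +3.4 kcal/mol to +5.6 kcal/mol; where no class is known, add 4.5 kcal/mol to the electronic reaction energy and keep a margin of 1.1 kcal/mol. That margin comes from the classes counted, most of them cycloadditions, and holds less often outside them.

Counting this class alone, 473 steps give a median correction of +5.1 kcal/mol, four in five between +4.4 kcal/mol and +6.4 kcal/mol; the step told here stands inside that range.

The reaction energy with zero-point energy of a further step of this class is estimated by its electronic reaction energy plus 5.1 kcal/mol, the margin being 1.3 kcal/mol, that range's farthest reach from its median; a margin here is on the correction alone, not on the reaction energy's own accuracy.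

For this step the count of molecules alone leads to -31.3 kcal/mol, the calculation to -30.0 kcal/mol: a gap of 1.3 kcal/mol, outside the count's margin of 1.1 kcal/mol.

By the class's rule the estimate is -35.8 kcal/mol plus 5.1 kcal/mol, or -30.7 kcal/mol: a gap of 0.7 kcal/mol to the computed -30.0 kcal/mol, inside that rule's margin of 1.3 kcal/mol; of the two the class's rule lands nearer.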